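Notes for later, on this one step. Start at the reactant end of the path, where no bond has changed yet and there are still two intact molecules. The step as drawn: `O=c1o[cH:8][c:5](C(F)(F)F)[cH:6][cH:3]1.CO[C:9]#[C:1]C>>CO[C:9]1=[C:1](C)[C@@H:3]2C(=O)O[C@H:8]1[C:5](C(F)(F)F)=[CH:6]2`. The step drawn here, read from left to right, is a Diels-Alder reaction of a 2-pyrone with an alkyne.

The pyrone, `O=c1[cH:3][cH:6][c:5](C(F)(F)F)[cH:8]o1`, is a ring with one oxygen among its atoms and a carbonyl group on the ring carbon beside that oxygen. Going round from the ring oxygen: C8, C5, C6, C3, then the carbonyl carbon, which has no label. C8 carries one hydrogen and is bonded to the ring oxygen. C5 carries the trifluoromethyl group. C6 carries one hydrogen. C3 carries one hydrogen and is bonded to the carbonyl carbon. The alkyne, `C[C:1]#[C:9]OC`, has C9 and C1 joined by the triple bond; C9 bears a methoxy group through its oxygen, and C1 bears a methyl group.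

Now the bonds. Two bonds form, both between the two molecules: C3-C1 joins the ring carbon beside the carbonyl to the methyl-bearing alkyne carbon, and C8-C9 joins the ring carbon beside the ring oxygen to the methoxy-bearing alkyne carbon. No bond breaks. Drawn with alternating bonds, the pyrone has double bonds C5-C8 and C3-C6, with the single bond C6-C5 between them. In the product C5-C8 drops to a single bond, C3-C6 drops to a single bond, and C6-C5 rises to a double bond. The triple bond C1-C9 ends as a double bond.

What sits at the reacting atoms, then: hydrogen on C3 and on C8, methyl on C1, methoxy on C9. One atom out, C8 has the ring oxygen and C5 with its trifluoromethyl group as neighbours, while C3 has the carbonyl carbon and C6 with its hydrogen.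

The product is `CO[C:9]1=[C:1](C)[C@H:3]2[CH:6]=[C:5](C(F)(F)F)[C@@H:8]1OC2=O`, a bicyclic lactone. C3 and C8 are its bridgeheads, and three bridges of two atoms each link them: C1-C9 with its methyl and methoxy groups, C6-C5 with the trifluoromethyl group on C5, and the lactone bridge of carbonyl carbon and ring oxygen.

Counted from the complex of the two partners, the energies are electronic, at B3LYP-D3(BJ)/def2-SVP in the gas phase; how far a bond has come is measured by the share made of its change in Wiberg bond order from end to end of the path. 25.7 kcal/mol is the barrier, -34.5 kcal/mol the reaction energy. At the saddle point C3-C1 measures 2.79 Å (bond order 0.18) and C8-C9 measures 1.89 Å (bond order 0.48). 35%: so far, on the mean, the two forming bonds have come at the saddle point; over 234 steps of the class, computed alike, the median is 33%, and the middle eight tenths run from 31% to 35%: this step lies at the upper edge of that span, within a point of its end. Cut in two at their median reaction energy, -32.0 kcal/mol, these steps part so: the more downhill half has its saddle points at a median of 32%, the other half at 34%: in this class the bonds have come less far at the saddle points of the more downhill steps; this step is of the more downhill half. Over 159 classes computed alike the classes' saddle points lie at a median of 26% in the most downhill third of the classes, by their median reaction energies (-108.0 kcal/mol to -34.6 kcal/mol), of 39% in the middle third and of 51% in the third at the uphill end (-9.5 kcal/mol to +38.3 kcal/mol); this step's class, at -32.0 kcal/mol, stands in the middle third; for related steps textbooks know this direction, the more downhill the earlier the saddle point, as the Hammond postulate. A next step of this step's class has 2 points to allow for around the class's median: eight of ten or more of its steps keep within that; less far the more downhill that next step is.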